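Notes to self on the forecast-versus-calculation check for the acetate elimination. What the forecaster could see: the drawn reaction `C[C:6](=[O:4])[O:7][CH2:2][CH2:1]C(F)(F)F>>C[C:6]([OH:4])=[O:7].FC(F)(F)[CH:1]=[CH2:2]`, the list of bonds that change, the level and the medium. What it could not see: any energy, any length, any bond order.

Reading the structures myself. The reactant `C[C:6](=[O:4])[O:7][CH2:2][CH2:1]C(F)(F)F` is an acetate ester whose alkyl chain ends in a trifluoromethyl group. C2 is the methylene carbon bound to the ester oxygen O7, and C1 is the next carbon along, bearing H1 and the trifluoromethyl group. O4 is the carbonyl oxygen on C6. H1-O4 forms, H1-C1 breaks, C2-O7 breaks. The products are acetic acid, `C[C:6](=[O:7])[OH:4]`, and the alkene `[CH2:2]=[CH:1]C(F)(F)F`. The reacting atoms C6, O4, H1, C1, C2 and O7 close a ring of six atoms at the transition state.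

Now the forecaster's line of thought. The forecaster pictured a single cyclic step in which O4 takes H1 while the alkyl carbon-oxygen bond lets go. It reasoned that positive charge would build on C2 as that bond cleaves. The forecaster argued that the trifluoromethyl group on C1 would give no support to such a charge, but that it should make H1 somewhat more acidic. In the forecaster's view these two effects would roughly cancel. The forecaster judged a primary ester of this kind to be a hard case for the elimination, so it expected a barrier toward the top of the usual range. For the geometry, the forecaster expected H1 to sit roughly midway between C1 and O4. It concluded that the transition state should be central.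

On to the calculation, geometry before energy. The saddle point has a single imaginary frequency of 1371i cm-1, and the path runs in one stage. For the new bond to oxygen, the optimised structure has H1-O4 at 1.18 Å at the transition state, against H1-O4 at 0.97 Å at the product end of the path. The blind forecast of 1.25 Å for H1-O4 at the transition state came out 0.07 Å too long, which counts as a hit. The bond that gives up the hydrogen starts with H1-C1 at 1.10 Å at the reactant end of the path and shows H1-C1 at 1.45 Å at the transition state. On that distance, the forecast of 1.35 Å for H1-C1 came out 0.10 Å too short, which counts as a hit. For completeness, the heavy-atom bond: C2-O7 at 1.43 Å at the reactant end of the path, then C2-O7 at 1.84 Å at the transition state.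

How far have the bonds come? A convention to fix beforehand: the bond orders are of Wiberg's kind, in the IAO basis and the charges are IAO charges, at B3LYP-D3(BJ)/def2-SVP. In these terms H1-O4 has made 57% of its change in bond order at the transition state, and H1-C1 has made 61% of its change in bond order. Then C2-O7 has made 48% of its change in bond order. Across the set, on average the three forming and breaking bonds stand at 55% of their change in bond order. Position of the saddle point: the blind forecast that the transition state would be central holds: this is a central transition state.

Finally the height. Convention for the energies: energies are given in enthalpy at ωB97M-V/def2-TZVP//B3LYP-D3(BJ)/def2-SVP in the gas phase, unless something else is named, and a barrier is counted from the reactant at its lowest located minimum. The fragmentation comes with a reaction energy in enthalpy between the separate, relaxed molecules of the two sides at ωB97M-V/def2-TZVP//B3LYP-D3(BJ)/def2-SVP in the gas phase that comes to 17.4 kcal/mol. To check the spread over functionals I note a barrier of 50.5 kcal/mol in enthalpy above the reactant at its lowest located minimum at M06-2X/6-31G(d)//B3LYP-D3(BJ)/def2-SVP in the gas phase. At the other end of the spread stands a barrier of 41.1 kcal/mol in enthalpy above the reactant at its lowest located minimum at B3LYP-D3(BJ)/def2-TZVP//B3LYP-D3(BJ)/def2-SVP in the gas phase. The reference value is a barrier of 44.8 kcal/mol in enthalpy above the reactant at its lowest located minimum at ωB97M-V/def2-TZVP//B3LYP-D3(BJ)/def2-SVP in the gas phase. The blind forecast of 48.0 kcal/mol for the barrier in enthalpy above the reactant at its lowest located minimum at ωB97M-V/def2-TZVP//B3LYP-D3(BJ)/def2-SVP in the gas phase came out 3.2 kcal/mol too high.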